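The forecaster had the drawn structures, the bonds that change, the level, the medium and the question. It had no energy, no distance and no bond order from the calculation. I start where it started, on the page. The step as drawn is `CC(=O)O[C@H:5]1[C:6](=O)[C:7](C)=[C:2]1C>>CC(=O)O/[CH:5]=[C:2](\C)[C:7](C)=[C:6]=O`. As drawn, from left to right, this step is an electrocyclic ring opening of a cyclobutenone to a vinylketene.

I read the left side. The ring has four atoms: C5, C6, C7 and C2. C6 is the carbonyl carbon. C7 and C2 carry one methyl group each and share the ring double bond. C5 is the saturated ring carbon. It carries a hydrogen and the oxygen of the ester group.

Now the right side. The ring is gone. C6-C5 breaks. C6-C7 rises to a double bond. C7-C2 drops to a single bond. C2-C5 rises to a double bond. C5 keeps its hydrogen and its ester oxygen. The two methyl groups stay where they were. The open chain runs from C5 through C2 and C7 to the ketene carbon C6. That makes four bonds to keep in mind: one goes, two gain order, one loses order. I commit to that reading.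

Next comes the forecaster's reasoning. The forecaster pictured a conrotatory twist of the ring ends as the ring opened. The forecaster reasoned that the ester oxygen would turn outward as a lone-pair donor. The forecaster thought that this outward turn should lower the barrier. The forecaster argued that opening the four-membered ring should release energy, and that making a ketene from a normal carbonyl should cost energy. The forecaster guessed one figure for the barrier, trimmed for the oxygen. The forecaster expected C6-C5 at the saddle point to be stretched past a normal single bond and still short of broken. The forecaster guessed one figure for that distance too. The ring should be partly twisted at that point, with the double bonds only partly shifted. The forecaster concluded that the transition state would be central, neither clearly early nor clearly late.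

I turn to the calculation and fix the convention. Barriers are counted from the minimum at the reactant end of the path; unless something else is named they are given in electronic energy, in the gas phase, at ωB97M-V/def2-TZVP//B3LYP-D3(BJ)/def2-SVP.

I begin with the balance of the step: a reaction energy in electronic energy between the minima at the two ends of the path at ωB97M-V/def2-TZVP//B3LYP-D3(BJ)/def2-SVP in the gas phase that comes to 6.5 kcal/mol. How many stages lie between the two ends? The path has a single stage.

I take the continuum models next, one solvent at a time. Going from the gas phase to a conductor-like polarizable continuum model of toluene at B3LYP-D3(BJ)/def2-SVP, in electronic energy, moves the barrier, counted from the reactant at its lowest located minimum, by 0.7 kcal/mol, which counts as about the same. The second model comes next. Going from the gas phase to the SMD (solvation model based on density) continuum model of toluene at B3LYP-D3(BJ)/def2-SVP, in electronic energy, raises the barrier, counted from the reactant at its lowest located minimum, by 1.3 kcal/mol. Now the other solvent. Going from the gas phase to a conductor-like polarizable continuum model of acetonitrile at B3LYP-D3(BJ)/def2-SVP, in electronic energy, raises the barrier, counted from the reactant at its lowest located minimum, by 1.2 kcal/mol. Its second model remains. Going from the gas phase to the SMD (solvation model based on density) continuum model of acetonitrile at B3LYP-D3(BJ)/def2-SVP, in electronic energy, raises the barrier, counted from the reactant at its lowest located minimum, by 1.7 kcal/mol.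

Now the height itself, across the methods.

With the saddle point and the minima on both sides kept as optimised at B3LYP-D3(BJ)/def2-SVP, the barrier in electronic energy above the minimum at the reactant end of the path in the gas phase comes to 24.4 kcal/mol at B3LYP-D3(BJ)/def2-SVP, 23.6 kcal/mol at B3LYP-D3(BJ)/def2-TZVP, 28.1 kcal/mol at M06-2X/6-31G(d), 27.2 kcal/mol at PBE0-D3(BJ)/def2-SVP and 28.3 kcal/mol at ωB97M-V/def2-TZVP. The blind forecast of 27.0 kcal/mol for the barrier in electronic energy above the minimum at the reactant end of the path at ωB97M-V/def2-TZVP//B3LYP-D3(BJ)/def2-SVP in the gas phase was 1.3 kcal/mol too low, which counts as a hit.

I go to the geometry. For C6-C5, the optimised structures have a C6-C5 distance of 1.57 Å at the reactant end of the path and a C6-C5 distance of 2.12 Å at the transition state. The forecast of 2.12 Å for C6-C5 was exactly right, which counts as a hit.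

Next, the electrons. Charges are IAO charges and bond orders are Wiberg bond orders in the IAO basis, at B3LYP-D3(BJ)/def2-SVP. I check the two ends of the opening bond. C6 carries 0.36 e on C6 at the reactant end of the path and then 0.37 e on C6 at the transition state. C5 carries 0.02 e on C5 at the reactant end of the path and then -0.05 e on C5 at the transition state.

How far have the four bonds come at the saddle point? The opening bond shows a C6-C5 bond order of 0.39. The other three stand at a C6-C7 bond order of 1.33, a C2-C5 bond order of 1.31 and a C7-C2 bond order of 1.34. C6-C5 has made 59% of its change in bond order. The blind forecast that the transition state would be central holds: the saddle point is central.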